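On seeing the structures, the forecaster thought of one ring closure in which three atoms of one molecule add across the double bond of the other. The drawn species are `[O-:4][N+:5]#[C:9]c1ccccc1F` and `[CH2:2]=[CH:6]SC`, and the product is `CS[C@@H:6]1[CH2:2][C:9](c2ccccc2F)=[N:5][O:4]1`, a ring of five atoms as drawn. Partner A is `[O-:4][N+:5]#[C:9]c1ccccc1F`, which bears O4, N5 and C9, and partner B is `[CH2:2]=[CH:6]SC`, which bears C2 and C6. Two bonds form, C9-C2 and O4-C6.

What would somebody need in order to say which of the two new bonds is tighter at the saddle point? The forecaster reasoned that the sulfur lone pair would push electron density onto the terminal carbon C2. It reasoned that C2 would therefore pair with C9, and that O4 would take the carbon that bears the sulfur. The forecaster argued that the occupied orbital of the alkene would feed the carbon end of the other molecule, so that C9-C2 should be the tighter contact and O4-C6 the longer one. As to the height of the climb, the forecaster judged that additions of this kind should be facile, and that the matching polarity of the two molecules would keep the cost down. The aryl group with its fluorine was expected to change the cost by a small amount only. The forecaster assumed that counting from the complex would add some binding energy to climb out of. With both new bonds expected to be long, and with a ring closure that should release energy, the forecaster concluded that the saddle point would lie early.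

How long are the two contacts at the saddle point? The reacting atoms form a ring of five atoms there, and the optimised structure has C9-C2 measuring 2.18 Å at the transition state. On this carbon-carbon contact, the forecast of 2.15 Å for C9-C2 was 0.03 Å too short, which counts as a hit. What of the oxygen end? There the same geometry shows O4-C6 measuring 2.50 Å. The forecast of 2.45 Å for O4-C6 was 0.05 Å too short, which counts as a hit. For scale, the ring when closed has C9-C2 measuring 1.52 Å at the product end of the path and O4-C6 measuring 1.44 Å.

A length alone does not say how much bonding there is, so a second yardstick is needed: the bond orders are of Wiberg's kind, in the IAO basis, at B3LYP-D3(BJ)/def2-SVP. By that yardstick C9-C2 has made 32% of its change in bond order at the transition state, and O4-C6 has made 18% of its change in bond order. The bonds that were there from the start can be asked the same thing: the calculation finds a bond order of 2.04 for C9-N5 and a bond order of 1.61 for C2-C6. What does the path as a whole look like? The path has a single stage, and along the path O4-C6 lags behind C9-C2. Where, then, does the saddle point stand on the way from the two molecules to the ring? On average the two forming bonds stand at 25% of their change in bond order at the transition state. Regarding its position, the blind forecast that the transition state would be early holds: the transition state is early.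

Which orbitals lie closest to each other? The gap from the HOMO of partner A to the LUMO of partner B at B3LYP-D3(BJ)/def2-SVP, 6.7 eV, is larger than the gap from the HOMO of partner B to the LUMO of partner A at B3LYP-D3(BJ)/def2-SVP, 4.1 eV.

Now the energies, and before any of them the convention has to be fixed: barriers are counted from the complex of the two partners; unless something else is named they are given in electronic energy, in the gas phase, at ωB97M-V/def2-TZVP//B3LYP-D3(BJ)/def2-SVP. What does it cost to bring each molecule into the shape it has at the saddle point? The electronic distortion energy of partner B at B3LYP-D3(BJ)/def2-SVP in the gas phase, 3.5 kcal/mol, is smaller than that of partner A, 17.4 kcal/mol. How do these costs combine with what the two molecules get back from each other? The 17.4 kcal/mol of electronic energy to distort partner A, the 3.5 kcal/mol of electronic energy to distort partner B and the electronic interaction energy of -14.8 kcal/mol between them add up to the barrier of 6.1 kcal/mol in electronic energy above the separated molecules at B3LYP-D3(BJ)/def2-SVP in the gas phase. How much does the ring closure give in the end? Computed from one end of the path to the other, there is a reaction energy in electronic energy between the minima at the two ends of the path at ωB97M-V/def2-TZVP//B3LYP-D3(BJ)/def2-SVP in the gas phase that comes to -42.8 kcal/mol. And how high is the climb from the complex itself? The saddle point stands at a barrier in electronic energy above the complex of the two partners at ωB97M-V/def2-TZVP//B3LYP-D3(BJ)/def2-SVP in the gas phase that comes to 18.0 kcal/mol. Set against that number, the blind forecast of 12.0 kcal/mol for the barrier in electronic energy above the complex of the two partners at ωB97M-V/def2-TZVP//B3LYP-D3(BJ)/def2-SVP in the gas phase was 6.0 kcal/mol too low.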